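The forecaster could see the drawn structures, the list of bonds that change, the level and the medium, but it could see no number from the calculation. Anyone reading the drawing starts from the same place. The reaction as drawn is `C12[CH:7]3C4[CH:2]1[CH:9]4[CH:5]23>>C12[CH:7]3C([CH:2]13)[CH:9]=[CH:5]2`.

Take the labels one at a time. The reactant is a cage of six carbons, each with one hydrogen, joined by nine carbon-carbon bonds. Two three-membered rings make up the cage, one holding C5 and C7 and the other holding C2 and C9, and three further bonds tie the rings to each other. One of those three ties is C5-C9. In this step C5-C7 breaks and C2-C9 breaks, one bond out of each ring. C7-C2 forms as a new bond across the cage, and C5-C9 rises to a double bond. That makes two bonds lost and one gained, and C5 and C9, each short of a neighbour, pair up.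

From this drawing the forecaster reasoned that the cage alone should set the barrier. It argued that carbons carrying only hydrogens would give no push in either direction. The forecaster thought that cutting two bonds while making one was a poor orbital match for a smooth path. It reasoned that a rigid cage could relax very little until the bonds were well stretched. It guessed the height of the barrier from those two points.

The forecaster expected the two breaking bonds to reach similar but unequal lengths. It expected C2-C9 to be the shorter of the pair because C2 would have to swing toward C7 and would be dragged along. It expected C5-C7 to be the longer because C7 and C5 would separate freely.

The forecaster also expected the product to lie well beneath the reactant. It reasoned that such a large release of energy should keep the transition state from being late. It also reasoned that stretching two bonds ahead of the new bond should keep the transition state from being very early. The forecaster concluded that the transition state would be central.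

Now the calculation. For the energies, energies are given in electronic energy at ωB97M-V/def2-TZVP//B3LYP-D3(BJ)/def2-SVP in the gas phase, unless something else is named, and a barrier is counted from the minimum at the reactant end of the path. The climb from the cage comes out as a barrier of 51.0 kcal/mol in electronic energy above the minimum at the reactant end of the path at ωB97M-V/def2-TZVP//B3LYP-D3(BJ)/def2-SVP in the gas phase. The blind forecast of 36.0 kcal/mol for the barrier in electronic energy above the minimum at the reactant end of the path at ωB97M-V/def2-TZVP//B3LYP-D3(BJ)/def2-SVP in the gas phase came out 15.0 kcal/mol too low. The other end of the path stands at a reaction energy of -38.3 kcal/mol in electronic energy between the minima at the two ends of the path at ωB97M-V/def2-TZVP//B3LYP-D3(BJ)/def2-SVP in the gas phase.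

Next come the bonds being cut. In the cage the calculation has a C5-C7 distance of 1.52 Å at the reactant end of the path, and the saddle point has a C5-C7 distance of 1.99 Å at the transition state. The forecast of 2.20 Å for C5-C7 came out 0.21 Å too long. The other breaking bond starts from a C2-C9 distance of 1.52 Å at the reactant end of the path, and the optimised structure at the saddle point has a C2-C9 distance of 1.99 Å at the transition state. The forecast of 2.05 Å for C2-C9 came out 0.06 Å too long, which counts as a hit. Along the path C2-C9 and C5-C7 change together. The new bond shows a C7-C2 distance of 2.10 Å at the transition state, against a C7-C2 distance of 1.44 Å at the product end of the path.

Lengths are one view of the saddle point, and the bonding is another. Here by bond order is meant the Wiberg bond order in the IAO basis, by charge the IAO charge, at B3LYP-D3(BJ)/def2-SVP. The two breaking bonds carry a bond order of 0.62 for C5-C7 at the transition state and a bond order of 0.62 for C2-C9. The new bond and the coming double bond carry a bond order of 0.33 for C7-C2 and a bond order of 1.31 for C5-C9.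

The two ends of the new bond are the atoms to check for charge. The cage has a charge of -0.14 e on C7 at the reactant end of the path, and the saddle point has a charge of -0.18 e on C7 at the transition state. At its partner the cage has a charge of -0.14 e on C2 at the reactant end of the path, and the saddle point has a charge of -0.18 e on C2 at the transition state.

What remains is the position of the saddle point along the path. C7-C2 has covered 33% of the way to its product bond order. For the two bonds being cut, C5-C7 has covered 38% of the way to its product bond order, and C2-C9 has covered 38% of the way to its product bond order. The three forming and breaking bonds have made 37% of their change in bond order on average. At the transition state, C7-C2, C5-C7 and C2-C9 are about equally far along, and the structure has a synchronicity of 0.95 at the transition state. The path runs in one stage. The blind forecast that the transition state would be central does not hold: this is an early transition state.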